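`C1CC([CH2:8]/[CH:3]=[CH:5]\[CH:4]=[CH:6]/[CH:11]=[CH2:7])C1>>C1CC(/[CH:8]=[CH:3]/[CH:5]=[CH:4]\[CH:6]=[CH:11]/[CH3:7])C1`

`COC(OC)[CH2:8]/[CH:3]=[CH:5]\[CH:4]=[CH:6]/[CH:11]=[CH2:7]>>COC(OC)/[CH:8]=[CH:3]/[CH:5]=[CH:4]\[CH:6]=[CH:11]/[CH3:7]`

One class holds both reactions shown: taken from left to right as drawn, either one is a [1,7]-sigmatropic hydrogen shift.

Common to both reactions: an open chain of seven carbons, linked in the sequence C8, C3, C5, C4, C6, C11, C7, with one substituent, on C8. The left-hand side of the cyclobutyl member and of the dimethoxymethyl member is a triene: C8 is a saturated carbon carrying H8, C7 is a methylene end, and the three double bonds lie along the chain from C3 to C7. The right-hand side is again a triene, with C7 now a methyl end and C8 an alkene carbon. Bonds, for both members alike: H8-C7 forms and H8-C8 breaks. C8-C3, C5-C4 and C6-C11 each rise to a double bond; C3-C5, C4-C6 and C11-C7 each drop to a single bond. The one thing changed from member to member is the group on C8: a four-carbon ring joined through one ring carbon in the cyclobutyl member, and one carbon carrying two methoxy groups in the dimethoxymethyl member. On both sides of each reaction that group is bonded directly to C8, an atom whose bonds change, at the opposite end of the chain from C7.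

Lower means further towards the negative; at 1.0 kcal/mol or less apart, two reaction energies are too close to call; both reaction energies are defined alike: the difference between the reactant and the product, each at its lowest located minimum, with the left-hand side subtracted; the same structures, those optimised at B3LYP-D3(BJ)/def2-SVP, are used at both levels; only the level changes; the reaction energies stay electronic and in the gas phase.

The cyclobutyl member has a reaction energy of -4.7 kcal/mol at B3LYP/def2-SVP, the dimethoxymethyl member one of -3.0 kcal/mol: a difference of 1.7 kcal/mol, and the cyclobutyl member lies lower.

For the reaction energy at B3LYP-D3(BJ)/def2-SVP the calculation returns -3.4 kcal/mol for the cyclobutyl member and -1.0 kcal/mol for the dimethoxymethyl member; the difference comes to 2.4 kcal/mol, and the lower value belongs to the cyclobutyl member.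

Run the dimethoxymethyl member's reaction forwards and the cyclobutyl member's backwards, on paper: the energy of that exchange is the dimethoxymethyl member's reaction energy less the cyclobutyl member's.

The cyclobutyl member's reaction energy shifts by +1.3 kcal/mol between B3LYP/def2-SVP and B3LYP-D3(BJ)/def2-SVP; the dimethoxymethyl member's shifts by +2.0 kcal/mol; that takes the difference from +1.7 kcal/mol to +2.4 kcal/mol: a change of 0.7 kcal/mol.

The count for this class covers 164 pairs built from 66 reactions: a pair's difference changes by a median of 0.3 kcal/mol, against 1.1 kcal/mol for a reaction energy alone, both as sizes; in eight pairs out of ten the change is 0.7 kcal/mol or less; a lower member can be named at B3LYP/def2-SVP in 92 pairs: at B3LYP-D3(BJ)/def2-SVP the same member is lower in 82, the other in none, and the call is too close in 10; this pair was itself counted.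

Looking ahead to the next pair of this class, take the difference at B3LYP-D3(BJ)/def2-SVP to be its value at B3LYP/def2-SVP: within 0.7 kcal/mol of that value eight times out of ten; of the 92 ranked pairs the ranking survives in 82; the 0.3 kcal/mol of a difference compares with 1.1 kcal/mol for a reaction energy on its own: at least double; agreement between the two settings is counted; the accuracy of either level is a separate matter.

In this pair the difference changes by 0.7 kcal/mol, within the rule's 0.7 kcal/mol; the ranking is the same both times: the cyclobutyl member lies lower at B3LYP/def2-SVP and at B3LYP-D3(BJ)/def2-SVP.

How often such an estimate holds was counted on some computed cases of the class; for further cases it may hold less often.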